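`CCC[C:4]1([N+:1](=[O:5])[O-:9])CCCC[CH2:3]1`

The starting nitroalkane has a six-membered ring with a propyl chain and a nitro group on the same ring carbon. That carbon is C4, and the nitro nitrogen is N1. Its neighbour in the ring, C3, holds H3. Of the two nitro oxygens, O9 carries the formal minus charge and O5 the double bond to nitrogen.

As drawn, the step is `CCC[C:4]1([N+:1](=[O:5])[O-:9])CCCC[CH2:3]1>>CCC[C:4]1=[CH:3]CCCC1.[N:1](=[O:5])[OH:9]`.

The step drawn here, read from left to right, is a five-centre loss of nitrous acid from a nitroalkane.

H3 moves over to the oxygen. The H3-C3 bond breaks. The H3-O9 bond forms. The C4-N1 bond breaks. C3-C4 rises to a double bond. What leaves is `O=NO`, and `CCCC1=CCCCC1` stays behind.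

How high is the climb to the saddle point? And which number does a chemist mean by the barrier: what happens to it on a switch to enthalpy or free energy, on a change of method, on adding a solvent?

For what comes next, the level is ωB97M-V/def2-TZVP//B3LYP-D3(BJ)/def2-SVP in the gas phase, the energies are given in electronic energy and a barrier is counted from the reactant at its lowest located minimum, unless something else is named. As a first number for the climb, the calculation finds a barrier that comes to 47.4 kcal/mol above the reactant at its lowest located minimum, in electronic energy at ωB97M-V/def2-TZVP//B3LYP-D3(BJ)/def2-SVP in the gas phase. The zero-point correction brings a barrier that comes to 41.8 kcal/mol above the reactant at its lowest located minimum, in electronic energy with zero-point energy at ωB97M-V/def2-TZVP//B3LYP-D3(BJ)/def2-SVP in the gas phase.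

The enthalpy of activation is the difference in heat content between the saddle point and the reactant.

On that footing the step has a barrier that comes to 42.4 kcal/mol above the reactant at its lowest located minimum, in enthalpy at ωB97M-V/def2-TZVP//B3LYP-D3(BJ)/def2-SVP in the gas phase. Moving on to free energy, the harmonic treatment offers a barrier that comes to 40.7 kcal/mol above the reactant at its lowest located minimum, in free energy (harmonic, 1 atm) at ωB97M-V/def2-TZVP//B3LYP-D3(BJ)/def2-SVP in the gas phase. A change of standard state brings a barrier that comes to 40.7 kcal/mol above the reactant at its lowest located minimum, in free energy (harmonic, 1 M) at ωB97M-V/def2-TZVP//B3LYP-D3(BJ)/def2-SVP in the gas phase. Handling the low modes separately brings a barrier that comes to 40.8 kcal/mol above the reactant at its lowest located minimum, in free energy (low modes after Grimme, 1 atm) at ωB97M-V/def2-TZVP//B3LYP-D3(BJ)/def2-SVP in the gas phase. With both changes in place, the step stands at a barrier that comes to 40.8 kcal/mol above the reactant at its lowest located minimum, in free energy (low modes after Grimme, 1 M) at ωB97M-V/def2-TZVP//B3LYP-D3(BJ)/def2-SVP in the gas phase.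

Now keep the geometries and swap the method. On the geometries optimised at B3LYP-D3(BJ)/def2-SVP, the saddle point's and those of the minima on both sides, the barrier in electronic energy above the reactant at its lowest located minimum in the gas phase comes to 45.1 kcal/mol at B3LYP-D3(BJ)/def2-SVP, 41.7 kcal/mol at B3LYP-D3(BJ)/def2-TZVP, 49.3 kcal/mol at M06-2X/def2-TZVP, 45.2 kcal/mol at PBE0-D3(BJ)/def2-TZVP and 47.4 kcal/mol at ωB97M-V/def2-TZVP. Taken one at a time, set against B3LYP-D3(BJ)/def2-SVP, B3LYP-D3(BJ)/def2-TZVP//B3LYP-D3(BJ)/def2-SVP lowers the barrier, counted from the reactant at its lowest located minimum, by 3.4 kcal/mol; both barriers are in electronic energy in the gas phase. Next, set against B3LYP-D3(BJ)/def2-SVP, M06-2X/def2-TZVP//B3LYP-D3(BJ)/def2-SVP raises the barrier, counted from the reactant at its lowest located minimum, by 4.2 kcal/mol; both barriers are in electronic energy in the gas phase. The third comparison is this one: set against B3LYP-D3(BJ)/def2-SVP, PBE0-D3(BJ)/def2-TZVP//B3LYP-D3(BJ)/def2-SVP moves the barrier, counted from the reactant at its lowest located minimum, by 0.1 kcal/mol: the two values count as about the same; both barriers are in electronic energy in the gas phase.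

Solvent comes in at the end, with two models for each of two solvents. Starting with the first solvent, at B3LYP-D3(BJ)/def2-SVP, in electronic energy, a conductor-like polarizable continuum model of acetonitrile in place of the gas phase lowers the barrier, counted from the reactant at its lowest located minimum, by 1.3 kcal/mol. With its second model, at B3LYP-D3(BJ)/def2-SVP, in electronic energy, the SMD (solvation model based on density) continuum model of acetonitrile in place of the gas phase lowers the barrier, counted from the reactant at its lowest located minimum, by 1.1 kcal/mol. Turning to the other solvent, at B3LYP-D3(BJ)/def2-SVP, in electronic energy, a conductor-like polarizable continuum model of toluene in place of the gas phase moves the barrier, counted from the reactant at its lowest located minimum, by 0.7 kcal/mol: the two values count as about the same. With its second model, at B3LYP-D3(BJ)/def2-SVP, in electronic energy, the SMD (solvation model based on density) continuum model of toluene in place of the gas phase moves the barrier, counted from the reactant at its lowest located minimum, by 0.8 kcal/mol: the two values count as about the same.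

Where does the step lead? The path shows a 16.4 kcal/mol reaction energy between the minima at the two ends of the path, in electronic energy at B3LYP-D3(BJ)/def2-SVP in the gas phase. The step has a 13.9 kcal/mol reaction energy between the minima at the two ends of the path, in electronic energy at ωB97M-V/def2-TZVP//B3LYP-D3(BJ)/def2-SVP in the gas phase.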